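A: Here is the step as drawn: `C/[N:4]=[C:9](\C)[CH-:1][N+:2]#[C:6]c1ccccc1>>C[n:4]1[c:9](C)[cH:1][n:2][c:6]1-c1ccccc1`. On the left, N4 carries a methyl group and is double-bonded to C9. C9 carries the second methyl group and is joined to C1. C1 has one hydrogen and the formal negative charge, N2 has the formal positive charge, and C6, triple-bonded to N2, carries the phenyl group.

B: So the open chain runs N4, C9, C1, N2, C6. What happens to its two ends?

A: They join: the bond C6-N4 forms. The ring in the product has five atoms. In it, N4 and C9 each still carry their methyl groups, and C6 with its phenyl group stands between N2 and N4.

The step drawn here, read from left to right, is a ring closure of a C-imidoyl nitrile ylide to an imidazole.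

B: Then I have three questions about its barrier. From which starting point is it counted? What happens to the number at other levels of theory on the same geometries? And what happens in a continuum solvent?

A: We need a convention before any number: the level is ωB97M-V/def2-TZVP//B3LYP-D3(BJ)/def2-SVP in the gas phase and the energies are given in electronic energy, unless something else is named; a barrier is counted from the reactant at its lowest located minimum. The calculation arrives at a barrier in electronic energy above the reactant at its lowest located minimum at ωB97M-V/def2-TZVP//B3LYP-D3(BJ)/def2-SVP in the gas phase that comes to 2.9 kcal/mol.

B: And the minimum at the reactant end of the path, as a zero of its own?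

A: That minimum carries a barrier in electronic energy above the minimum at the reactant end of the path at ωB97M-V/def2-TZVP//B3LYP-D3(BJ)/def2-SVP in the gas phase that comes to 2.0 kcal/mol.

B: Now keep the geometries and change the level. What comes out?

A: Side by side, the barrier in electronic energy above the reactant at its lowest located minimum in the gas phase, always with the saddle point and the minima on both sides as optimised at B3LYP-D3(BJ)/def2-SVP, comes to 1.2 kcal/mol at B3LYP-D3(BJ)/def2-SVP, 2.8 kcal/mol at B3LYP-D3(BJ)/6-31G(d), 2.6 kcal/mol at M06-2X/6-31G(d), 3.0 kcal/mol at ωB97X-D/def2-TZVP and 2.9 kcal/mol at ωB97M-V/def2-TZVP.

B: Take them one at a time against the level of the geometries.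

A: Going from B3LYP-D3(BJ)/def2-SVP to B3LYP-D3(BJ)/6-31G(d)//B3LYP-D3(BJ)/def2-SVP, in electronic energy in the gas phase, raises the barrier, counted from the reactant at its lowest located minimum, by 1.6 kcal/mol.

B: And the other two?

A: Going from B3LYP-D3(BJ)/def2-SVP to M06-2X/6-31G(d)//B3LYP-D3(BJ)/def2-SVP, in electronic energy in the gas phase, raises the barrier, counted from the reactant at its lowest located minimum, by 1.4 kcal/mol. Next, going from B3LYP-D3(BJ)/def2-SVP to ωB97X-D/def2-TZVP//B3LYP-D3(BJ)/def2-SVP, in electronic energy in the gas phase, raises the barrier, counted from the reactant at its lowest located minimum, by 1.8 kcal/mol.

B: What do the continuum models do to the barrier?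

A: Here are the two models of the first solvent. Going from the gas phase to a conductor-like polarizable continuum model of acetonitrile at B3LYP-D3(BJ)/def2-SVP, in electronic energy, raises the barrier, counted from the reactant at its lowest located minimum, by 1.9 kcal/mol. Likewise, going from the gas phase to the SMD (solvation model based on density) continuum model of acetonitrile at B3LYP-D3(BJ)/def2-SVP, in electronic energy, raises the barrier, counted from the reactant at its lowest located minimum, by 2.2 kcal/mol.

B: And the second solvent?

A: It also has two models. Going from the gas phase to a conductor-like polarizable continuum model of toluene at B3LYP-D3(BJ)/def2-SVP, in electronic energy, raises the barrier, counted from the reactant at its lowest located minimum, by 1.1 kcal/mol. Likewise, going from the gas phase to the SMD (solvation model based on density) continuum model of toluene at B3LYP-D3(BJ)/def2-SVP, in electronic energy, raises the barrier, counted from the reactant at its lowest located minimum, by 1.2 kcal/mol.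

B: Where does the step lead?

A: The step ends with a -67.1 kcal/mol reaction energy in electronic energy between the minima at the two ends of the path at ωB97M-V/def2-TZVP//B3LYP-D3(BJ)/def2-SVP in the gas phase. The path also carries a -60.4 kcal/mol reaction energy in electronic energy between the minima at the two ends of the path at B3LYP-D3(BJ)/def2-SVP in the gas phase.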